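The bonds to be made and broken are read from the labels of the reaction as drawn: `C[C:9]#[N+:7][N-:2]c1ccccc1.CS[C:5]#[C:6]C>>CS[c:5]1[n:2](-c2ccccc2)[n:7][c:9](C)[c:6]1C`. The step drawn here, read from left to right, is a 1,3-dipolar cycloaddition of a nitrile imine to an alkyne.

Two bonds form, C9-C6 and N2-C5, and no bond breaks. Each of C9-N7 and C6-C5 is drawn as a triple bond in its reactant and stands as a ring bond in the product. The reacting part of the nitrile imine is the chain of C9, N7 and N2, in that order. C9 bears a methyl group and is triply bonded to N7, which carries a formal positive charge. N7 is singly bonded to N2, which carries a formal negative charge and bears a phenyl ring. The molecule is neutral overall, with its two formal charges on adjacent nitrogens. In the alkyne, C5 and C6 are joined by the triple bond; C5 bears a methylthio group through its sulfur, and C6 bears a methyl group. The alkyne is thus unsymmetrical as drawn, with different groups at its two carbons. The two ends of the nitrile imine, C9 and N2, are the atoms that bond to the alkyne, C9 to C6 and N2 to C5.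

The product holds a new five-membered ring of three carbons and two adjacent nitrogens. Every atom of the two reactants is present in it. In this ring, C5 bears the methylthio group, C6 and C9 each bear a methyl group, and N2 bears the phenyl ring, while N7 bears no substituent. The product is drawn with formal charges on neither nitrogen.

Electronic energies in the gas phase, barriers from the separated molecules; both levels on geometries from B3LYP-D3(BJ)/def2-SVP. This step's barrier reads 10.4 kcal/mol at M06-2X/def2-TZVP and 8.4 kcal/mol at ωB97M-V/def2-TZVP, a move by -2.0 kcal/mol. Among the 108 steps of its class computed alike the median move is -1.5 kcal/mol; between -2.1 kcal/mol and -1.1 kcal/mol lie eight of ten: this step lies inside that span. In eight of ten or more of these steps the class's median, added to the barrier at M06-2X/def2-TZVP, gave the barrier at ωB97M-V/def2-TZVP to within 0.6 kcal/mol: on a next step of the class computed alike allow for that much. For this step the sum is 8.9 kcal/mol and the barrier at ωB97M-V/def2-TZVP 8.4 kcal/mol: 0.5 kcal/mol apart, within the allowance; taken as it is, the barrier at M06-2X/def2-TZVP misses that at ωB97M-V/def2-TZVP by 2.0 kcal/mol; this step is itself among the 108 steps counted.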